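Look at what the forecaster had to work with. It could see the structures, the two bonds that change, the level, the medium and what was asked. It could see no number of the calculation, so everything you hear next is reasoning from a drawing. Here is that drawing: `[c:5]1(nc(OCc2ccc(OC)cc2)cc(-c2ccco2)n1)[Cl:3].c1n[n-:7]cc1>>[n:7]1(-[c:5]2nc(OCc3ccc(OC)cc3)cc(n2)-c2occc2)cccn1.[Cl-:3]`.

The step is an attack of an anionic nucleophile at an aromatic carbon that bears a halogen.

What can you read off it? C5 stands in a six-membered ring between two ring nitrogens, and it bears Cl3. The same ring carries a furan ring and, through an oxygen, a methoxy-substituted benzyl group. Neither group is bonded to C5. The pyrazolide has its formal negative charge on N7 as drawn. On the right, N7 is bonded to C5 and chloride stands alone: C5-N7 forms and C5-Cl3 breaks.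

What did the forecaster make of this? It expected the two ring nitrogens beside C5 to make that carbon strongly electrophilic. It reasoned that the pyrazolide would be a moderate nucleophile. The forecaster pictured a transition state with C5 bonded to both groups. What would the climb to that point cost? It reasoned that reaching the transition state would cost the binding of the anion to the ring, and that tightening would add a small entropy penalty. From these costs it guessed a figure for the barrier. The forecaster expected C5-N7 to stand somewhat longer than in the product. C5-Cl3 should be stretched beyond its length in the reactant.

Now for the calculation.

Behind the structures and energies stands OrbMol v2, which is a neural network potential.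

For the energies of this case, barriers count from the complex of the two partners, as gas-phase free energy (low modes treated after Grimme, 298 K, 1 atm), unless noted.

So how high is the climb? The step has a barrier that comes to 8.9 kcal/mol. The blind guess of 14.0 kcal/mol for the barrier ended up 5.1 kcal/mol too high. The path started from one starting conformer.

And the balance between the two sides? The step shows a reaction energy that comes to -36.2 kcal/mol from one end of the path to the other, with the products together as one complex.

Turn next to the bonds. Bond orders (Wiberg) and charges were taken from GFN2-xTB. What do the two changing bonds look like in the one picture of the saddle point? You read a bond order of 0.39 for C5-N7 at the saddle beside a bond order of 0.88 for C5-Cl3.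

Now the lengths, one bond at a time. For the new bond you find C5-N7 measuring 1.40 Å at the product end of the path and C5-N7 measuring 2.00 Å at the transition state. The guess of 1.90 Å for C5-N7 was 0.10 Å too short.

And the bond to chlorine? Here you find C5-Cl3 of length 1.74 Å at the start of the path and C5-Cl3 measuring 1.79 Å in the transition state. The forecast of 2.03 Å for C5-Cl3 turned out 0.24 Å too long. The potential mimics ωB97M-V/def2-TZVPD. The energy of the saddle point was lowered by three tenths of a kcal/mol, to match DFT on steps of this kind.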